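`C[C:7]1=[C:10](C(F)(F)F)[C:3](=[O:2])[C:8](=[O:9])[O:1]1>>C[C:7]([C:10](C(F)(F)F)=[C:3]=[O:2])=[O:1].[C-:8]#[O+:9]`

`COC(=O)[C:10]1=[C:7](C)[O:1][C:8](=[O:9])[C:3]1=[O:2]>>COC(=O)[C:10]([C:7](C)=[O:1])=[C:3]=[O:2].[C-:8]#[O+:9]`

The pair shown is made of two reactions of a single class: from left to right as drawn, a loss of carbon monoxide from a furan-2,3-dione to an alpha-oxoketene each time.

The trifluoromethyl member and the methoxycarbonyl member are built on the same ring. On the left-hand side of each stands one molecule, a five-membered ring of one oxygen and four carbons, carrying two neighbouring carbonyl groups and a methyl group. On the right-hand side of each stand two molecules: an open-chain ketene that also carries a ketone, and carbon monoxide. Going round the ring, O1 is bonded to C8, C8 to C3, C3 to C10, C10 to C7, and C7 back to O1. O1-C8 and C8-C3 break, which frees C8 and O9 as carbon monoxide, and C8-O9 rises to a triple bond. The remaining atoms gain no new neighbours, but their bonds are redrawn: O1-C7 rises to a double bond, giving the ketone; C3-C10 rises to a double bond, giving the ketene; C10-C7 drops to a single bond. The one group that is changed is the substituent on C10, trifluoromethyl in one member and methoxycarbonyl in the other. On both sides it sits on C10, an atom whose own bonds to C3 and C7 change, and next to C3, an atom of a breaking bond.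

For both members the reaction energy is taken between the separate, relaxed molecules of the two sides, right-hand side less left-hand side; lower means more negative or less positive, and a lower member is named only where the two differ by more than 1.0 kcal/mol; reactants and products keep their gas-phase structures, and the solvent model is applied to these in a single-point calculation; the four reaction energies are electronic energies, computed at B3LYP-D3(BJ)/def2-SVP.

In the gas phase the trifluoromethyl member shows a reaction energy of 21.5 kcal/mol, the methoxycarbonyl member one of 19.5 kcal/mol, so that the methoxycarbonyl member lies 2.0 kcal/mol lower.

The trifluoromethyl member has a reaction energy of 23.0 kcal/mol in a conductor-like polarizable continuum model of toluene, the methoxycarbonyl member one of 21.0 kcal/mol; the methoxycarbonyl member's reaction energy is the lower of the two, by 2.0 kcal/mol.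

Run the methoxycarbonyl member's reaction forwards and the trifluoromethyl member's backwards, on paper: the energy of that exchange is the methoxycarbonyl member's reaction energy less the trifluoromethyl member's.

The trifluoromethyl member's reaction energy shifts by +1.5 kcal/mol between the gas phase and the conductor-like model of toluene; the methoxycarbonyl member's shifts by +1.5 kcal/mol; the difference is -2.0 kcal/mol both times: unchanged to the tenth.

In this class, where 341 pairs of 235 reactions are counted, the median shift of a reaction energy is 0.9 kcal/mol in size, the median change of a difference 0.2 kcal/mol; eight in ten differences change by 0.5 kcal/mol or less; 196 pairs can be ranked in the gas phase, and in the conductor-like model of toluene the ranking is unchanged in 190, reversed in none and lost, as too close, in 6; this pair was itself counted.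

In the case of one more pair from this class, take the difference in the conductor-like model of toluene to be its value in the gas phase: within 0.5 kcal/mol of that value eight times out of ten; the lower member stays the lower in 190 of 196 pairs that can be ranked; the 0.2 kcal/mol of a difference compares with 0.9 kcal/mol for a reaction energy on its own: at least double; the accuracy of the continuum model is not what these counts test.

In this pair the difference is the same to the tenth at both settings, within the rule's 0.5 kcal/mol; the methoxycarbonyl member stays the lower member, in the gas phase and in the conductor-like model of toluene.

How often such an estimate holds was counted on some computed cases of the class; for further cases it may hold less often.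

With the geometries unchanged, a better level, ωB97M-V/def2-TZVP, gives gas-phase reaction energies of +13.9 kcal/mol for the trifluoromethyl member and +12.0 kcal/mol for the methoxycarbonyl member.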